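A: In `CCC(=O)[CH:6]1[N:2]=[C:8]1C`, C6 carries the propanoyl group and one hydrogen, C8 carries a methyl group, and N2 is the third ring atom, double-bonded to C8. The partner `CC(=O)[CH:6]1[N:2]=[C:8]1C` has the acetyl group on C6 in that place.

B: And the step itself?

A: It is `CCC(=O)[CH:6]1[N:2]=[C:8]1C>>CCC(=O)[CH:6]=[N+:2]=[C-:8]C`. C6-C8 breaks, the ring opens, and C6-N2 rises to a double bond. The drawn product has a formal positive charge on N2 and a formal negative charge on C8.

B: Where does the change sit relative to those atoms?

A: The varied group is attached to C6, a reacting atom, through its carbonyl carbon. The extra carbon of the propanoyl group stands further off, beyond that carbonyl carbon.

B: What would one expect from the structures?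

A: The forecaster reasoned that an ethyl on the carbonyl would donate slightly more than a methyl. It expected the propanoyl ketone to be a marginally weaker acceptor, and it thought the developing ylide should then get somewhat less help. The forecaster judged such effects tiny, because a methylene this far from the breaking bond should barely move a barrier. The forecaster concluded that the two barriers would coincide within computational noise, and it expected any small residual to leave the acetyl member marginally lower.

B: Energies are given in electronic energy at ωB97M-V/def2-TZVP//B3LYP-D3(BJ)/def2-SVP in the gas phase, unless something else is named, and a barrier is counted from the minimum at the reactant end of the path. On the two barriers, the blind forecast that the two barriers would come out about the same does not hold: the barrier in electronic energy above the minimum at the reactant end of the path at ωB97M-V/def2-TZVP//B3LYP-D3(BJ)/def2-SVP in the gas phase for the propanoyl member, 49.8 kcal/mol, is lower than that for the acetyl member, 51.6 kcal/mol. The blind forecast of 0.3 kcal/mol for the gap between the two barriers in electronic energy above the minimum at the reactant end of the path at ωB97M-V/def2-TZVP//B3LYP-D3(BJ)/def2-SVP in the gas phase came out 1.5 kcal/mol too small.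

A: Member against member, the barrier in electronic energy above the minimum at the reactant end of the path at ωB97M-V/def2-TZVP//B3LYP-D3(BJ)/def2-SVP in the gas phase of the acetyl member lies 1.8 kcal/mol above that of the propanoyl member.

B: What do the two transition states look like at the ring bond that breaks?

A: In the optimised structures, C6-C8 at the transition state of the propanoyl member, 2.01 Å, and that bond at the transition state of the acetyl member, 2.01 Å, are about the same.

B: And their place along the path?

A: The bond orders are of Wiberg's kind, in the IAO basis, at B3LYP-D3(BJ)/def2-SVP. The transition state is late in both members.

B: Where does each step end?

A: The calculation has it that the reaction energy in electronic energy between the minima at the two ends of the path at ωB97M-V/def2-TZVP//B3LYP-D3(BJ)/def2-SVP in the gas phase for the propanoyl member, 11.7 kcal/mol, and that for the acetyl member, 12.3 kcal/mol, are about the same.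

B: What do the barriers look like at the level of the geometries?

A: There the propanoyl member has a barrier for the propanoyl member of 47.2 kcal/mol in electronic energy above the minimum at the reactant end of the path at B3LYP-D3(BJ)/def2-SVP in the gas phase. The acetyl member comes to a barrier for the acetyl member of 48.7 kcal/mol in electronic energy above the minimum at the reactant end of the path at B3LYP-D3(BJ)/def2-SVP in the gas phase.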